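How does a plain ketene join a ketene carrying a methyl group and a fluorine into a four-membered ring, and what happens along the way?

Start with the drawing, `O=[C:9]=[CH2:6].CC(F)=[C:2]=[O:8]>>C/C(F)=[C:2]1/[CH2:6][C:9](=O)[O:8]1`, and with the groups that sit on or next to the labelled atoms. C6 is a methylene end, carrying two hydrogens, and it is double-bonded to C9, which is in turn double-bonded to an oxygen that stays outside the ring in the drawn product. In the other partner, C2 is the central carbon of the ketene: it is double-bonded to O8 on one side and, on the other, to a carbon that bears a methyl group and a fluorine. The fluorine and the methyl group therefore stand next to C2, and neither of them sits anywhere on the plain ketene.

Now compare the two sides of the arrow. Two bonds form, C6-C2 and C9-O8. In the same step, C6-C9 drops to a single bond and C2-O8 drops to a single bond. The molecule on the right holds a four-membered ring. The carbon bearing the methyl group and the fluorine stays double-bonded to C2, outside that ring.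

The step drawn here, read from left to right, is a [2+2] cycloaddition of two ketenes to a 4-alkylidene beta-lactone (the diketene type).

What can be reasoned from the structures alone? A forecaster who saw them, and none of the numbers, went through this, and its reasoning is worth walking through. The forecaster reasoned that C2 would be the electrophilic site and that the fluorine on its neighbour would make it more so. It reasoned that the methylene end C6 would be the nucleophilic partner. The forecaster expected C6 to reach toward C2 as the first event. Negative charge should then build up on O8 and cationic character on C9. That charge distribution would drive O8 onto C9 to close the ring. The forecaster pictured a single transition state with a second phase on the way down. The carbon-oxygen bond would form in that second phase. The forecaster concluded that the path would run in two stages. The forecaster judged that the transition state would be central. The forecaster reasoned that the two partners would have to twist out of their linear geometries on the way to the barrier. It judged that the match of electrophile and nucleophile would be decent but not strongly polarized.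

With that in mind, we can walk the path. For the numbers from here on, the level is B3LYP-D3(BJ)/def2-SVP in the gas phase and the energies are given in electronic energy, unless something else is named; a barrier is counted from the complex of the two partners. One more convention: bond orders are Wiberg bond orders in the IAO basis.

Keep your eye on two distances, the one between C6 and C2 and the one between C9 and O8, and on the bond order of each. At 25% of the stretch of the path in which the bonds change the electronic energy at B3LYP-D3(BJ)/def2-SVP in the gas phase is 8.9 kcal/mol above the complex of the two partners, with C6-C2 at 1.87 Å (bond order 0.46), C9-O8 at 2.96 Å (0.08).

Where does the transition state lie? The transition state comes at 55% of the stretch of the path in which the bonds change.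

And how high is that crest? The calculation gives a barrier of 12.1 kcal/mol in electronic energy above the complex of the two partners at B3LYP-D3(BJ)/def2-SVP in the gas phase, and beside it stands a barrier of 13.5 kcal/mol in electronic energy above the complex of the two partners at ωB97M-V/def2-TZVP//B3LYP-D3(BJ)/def2-SVP in the gas phase.

The blind forecast of 24.0 kcal/mol for the barrier in electronic energy above the complex of the two partners at B3LYP-D3(BJ)/def2-SVP in the gas phase came out 11.9 kcal/mol too high.

On the placing of the crest, the blind forecast that the transition state would be central holds: judged by how far the bond changes have come, the transition state is central.

Do the two new bonds change together or one after the other? C6-C2 reaches half of its change at 27% of the stretch of the path in which the bonds change, and C9-O8 reaches half of its change at 76% of that stretch. At the transition state, C9-O8 is less advanced than C6-C2.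

Turning to the sequence, the blind forecast that C6-C2 would change before C9-O8 along the path holds: along the path C6-C2 changes before C9-O8.

And the overall shape of the path? The forecast that the path would run in two stages does not hold: the path has a single stage.

Now go to the same two distances on the far side of the crest, at the last point we will look at. At 98% of the stretch of the path in which the bonds change the electronic energy at B3LYP-D3(BJ)/def2-SVP in the gas phase is 16.1 kcal/mol below the complex of the two partners, with C6-C2 at 1.50 Å (bond order 0.98), C9-O8 at 1.44 Å (0.91). The point at 98% of that stretch is not the path's end: its energy stands 20.0 kcal/mol above the minimum at the product end of the path. The step has a reaction energy in electronic energy between the minima at the two ends of the path at B3LYP-D3(BJ)/def2-SVP in the gas phase that comes to -36.1 kcal/mol.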